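Start with what you can read off the drawing. Here is the phenyl member: `C[C:8]#[N+:3][CH2-:5].C[C:4]#[C:9]c1ccccc1>>C[C:8]1=[N:3][CH2:5][C:9](c2ccccc2)=[C:4]1C`. C8 carries a methyl group, C4 carries a methyl group, C5 is a methylene end bonded to N3, and C9 carries the phenyl group. The partner in the second member is `CC[C:9]#[C:4]C`, with an ethyl group on C9 in place of the phenyl group. Two bonds form, C8-C4 and C5-C9. The product holds a five-membered ring. What has been changed, then? One group, and it stands directly on C9, an atom that gains a bond.

What would you expect from the structures alone? The forecaster pictured a filled orbital at the carbanionic end C5 that would give electrons into the empty orbital of the alkyne. It argued that the ethyl group would offer no conjugation and would leave that orbital high. The forecaster expected conjugation with the phenyl ring to lower that orbital and spread it over the ring. The forecaster judged that the distortion of bending the phenyl alkyne would cost less than this electronic gain. The forecaster concluded that the phenyl member would have the lower barrier, and it guessed a size for the gap.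

The setting, unless another is named: electronic energy, ωB97M-V/def2-TZVP//B3LYP-D3(BJ)/def2-SVP, the gas phase, with a barrier measured from the separated molecules. The blind forecast that the phenyl member would have the lower barrier holds: the barrier in electronic energy above the separated molecules at ωB97M-V/def2-TZVP//B3LYP-D3(BJ)/def2-SVP in the gas phase for the ethyl member, 11.5 kcal/mol, is higher than that for the phenyl member, 9.8 kcal/mol. How wide is the gap? In the calculation, the barrier in electronic energy above the separated molecules at ωB97M-V/def2-TZVP//B3LYP-D3(BJ)/def2-SVP in the gas phase of the phenyl member lies 1.7 kcal/mol below that of the ethyl member. The blind forecast of 2.5 kcal/mol for the gap by which the phenyl member would lie below the other, both barriers taken in electronic energy above the separated molecules at ωB97M-V/def2-TZVP//B3LYP-D3(BJ)/def2-SVP in the gas phase, came out 0.8 kcal/mol too large, which counts as a hit.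

Now look at each transition state. By bond order is meant the Wiberg bond order in the IAO basis, by charge the IAO charge, at B3LYP-D3(BJ)/def2-SVP. The phenyl group stands on C9. The bond to ask about is C5-C9, and its partner is C8-C4. How far has each come? C8-C4 and C5-C9 are about equally far along at the transition state of the phenyl member. Turn to the other member: C5-C9 and C8-C4 are about equally far along at the transition state of the ethyl member. Set the two members side by side, and the two members are about the same in the share of its change in bond order that C8-C4 has made, the share of its change in bond order that C5-C9 has made, the charge on C8 and the charge on C9, all at the transition state. Where on the path do these saddle points stand? The transition state is early in both members.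

What about the charges on the carbons of the alkyne and the methylene end? The calculation places -0.23 e on C5 at the transition state of the phenyl member beside -0.05 e on C4. The optimised ethyl structure has -0.25 e on C5 at the transition state of the ethyl member beside -0.07 e on C4.

And where does the step end? The reaction energy in electronic energy between the separate, relaxed molecules of the two sides at ωB97M-V/def2-TZVP//B3LYP-D3(BJ)/def2-SVP in the gas phase for the ethyl member, -94.6 kcal/mol, and that for the phenyl member, -95.0 kcal/mol, are about the same. One more look at the barriers: the barrier in electronic energy above the separated molecules at B3LYP-D3(BJ)/def2-SVP in the gas phase for the phenyl member, 6.8 kcal/mol, is lower than that for the ethyl member, 9.0 kcal/mol.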